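In `COc1ccc([N:6]([SiH3:4])[C:9](C)=[O:3])cc1>>COc1ccc(/[N:6]=[C:9](\C)[O:3][SiH3:4])cc1`, Si4-O3 has to be made and Si4-N6 has to be broken. The step drawn here, read from left to right, is a 1,3-shift of a silyl group from nitrogen to oxygen. The left side is an amide in which N6 has three neighbours: Si4, the carbonyl carbon C9 and a carbon of a benzene ring. Si4 carries three hydrogens. C9 carries a methyl group and is double-bonded to O3, which has no other partner in this structure. The benzene ring has a methoxy group para to N6. The right side is a silyl imidate, an isomer of the amide. Si4-O3 forms as the new bond, and Si4-N6 is lost. N6-C9 rises to a double bond, and C9-O3 drops to a single bond. In this structure N6 has two neighbours, C9 and the ring carbon, and O3 links C9 to Si4. The neighbours of C9 on this side are N6, O3 and the methyl carbon. Those of Si4 are O3 and the three hydrogens. Electronic energies in the gas phase are used throughout; one set of geometries, optimised at B3LYP-D3(BJ)/def2-SVP, serves both levels; by reaction energy is meant the difference between the reactant and the product, each at its lowest located minimum. The reaction energy of this step is 1.0 kcal/mol at M06-2X/def2-TZVP, 2.6 kcal/mol at ωB97M-V/def2-TZVP, a shift of +1.6 kcal/mol. Over 198 counted steps of this class, the median shift is +0.9 kcal/mol and eight of ten fall between +0.5 kcal/mol and +1.4 kcal/mol; among those counted, this step lies over that span. With a further step of this class in hand, its reaction energy at M06-2X/def2-TZVP plus 0.9 kcal/mol stands for the one at ωB97M-V/def2-TZVP, with a margin of 0.5 kcal/mol, that span's farthest reach from its median; it is the shift's spread that the margin measures: how near either level comes to the true value is another matter. Applied to this step, the rule turns 1.0 kcal/mol into 1.9 kcal/mol (plus 0.9 kcal/mol), where ωB97M-V/def2-TZVP gives 2.6 kcal/mol, 0.7 kcal/mol away, outside the margin.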